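The question is how high the barrier of the step `C[CH:7]=[N+:1]=[N-:8].CC(C)(C)O[C:3](C)=[CH2:2]>>CC(C)(C)O[C@:3]1(C)[N:8]=[N:1][C@H:7](C)[CH2:2]1` stands and what that number depends on.

C7 bears a methyl group and a hydrogen and is joined to N1, which is joined to the terminal N8. C2 is a bare methylene end, doubly bonded to C3. C3 bears a methyl group and, through oxygen, a tert-butoxy group. The bonds C7-C2 and N8-C3 form. C7-N1 drops to a single bond, and so does C2-C3. The product `C[C@@H:7]1[CH2:2][C@:3](C)(OC(C)(C)C)[N:8]=[N:1]1` holds a ring of five atoms: C3, N8, N1, C7 and C2.

The step drawn here, read from left to right, is a 1,3-dipolar cycloaddition of a diazo compound to an alkene.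

How high should the climb be? The forecaster reasoned that an electron-rich alkene would be a poor orbital match for a nucleophilic dipole and that this would raise the barrier. The forecaster thought that the groups on C3 would also impede the new nitrogen-carbon bond. It expected the alkyl group on C7 to keep the dipole reactive. The forecaster reasoned that consuming the energetic diazo group and trading two pi bonds for two sigma bonds would make the step strongly exothermic.

Here the level is ωB97M-V/def2-TZVP//B3LYP-D3(BJ)/def2-SVP in the gas phase, energies are told in electronic energy and a barrier is measured from the separated molecules, save where something else is named. For this saddle point the calculation gives a barrier of 20.8 kcal/mol at ωB97M-V/def2-TZVP//B3LYP-D3(BJ)/def2-SVP in the gas phase, in electronic energy, above the separated molecules. The blind forecast of 23.0 kcal/mol for the barrier in electronic energy above the separated molecules at ωB97M-V/def2-TZVP//B3LYP-D3(BJ)/def2-SVP in the gas phase was 2.2 kcal/mol too high.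

The same saddle point can be quoted at other levels: one set of structures, the saddle point and the minima on both sides as optimised at B3LYP-D3(BJ)/def2-SVP, gives a barrier in electronic energy above the separated molecules in the gas phase of 16.3 kcal/mol at B3LYP-D3(BJ)/def2-SVP, 19.8 kcal/mol at M06-2X/6-311+G(d,p), 16.6 kcal/mol at PBE0-D3(BJ)/def2-SVP, 18.7 kcal/mol at PBE0-D3(BJ)/def2-TZVP and 20.8 kcal/mol at ωB97M-V/def2-TZVP. Each of these values can be set against the level on which the structures were optimised. First, going from B3LYP-D3(BJ)/def2-SVP to PBE0-D3(BJ)/def2-SVP//B3LYP-D3(BJ)/def2-SVP, in electronic energy in the gas phase, moves the barrier, counted from the separated molecules, by 0.3 kcal/mol: the two values count as about the same. Next, going from B3LYP-D3(BJ)/def2-SVP to PBE0-D3(BJ)/def2-TZVP//B3LYP-D3(BJ)/def2-SVP, in electronic energy in the gas phase, raises the barrier, counted from the separated molecules, by 2.4 kcal/mol. Last, going from B3LYP-D3(BJ)/def2-SVP to M06-2X/6-311+G(d,p)//B3LYP-D3(BJ)/def2-SVP, in electronic energy in the gas phase, raises the barrier, counted from the separated molecules, by 3.5 kcal/mol.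

What remains is where the step leads. The path has a -36.1 kcal/mol reaction energy at ωB97M-V/def2-TZVP//B3LYP-D3(BJ)/def2-SVP in the gas phase, in electronic energy, between the minima at the two ends of the path. It also shows a -27.4 kcal/mol reaction energy at B3LYP-D3(BJ)/def2-SVP in the gas phase, in electronic energy, between the minima at the two ends of the path. The step comes with a -39.6 kcal/mol reaction energy at ωB97M-V/def2-TZVP//B3LYP-D3(BJ)/def2-SVP in the gas phase, in electronic energy, between the separate, relaxed molecules of the two sides. The blind forecast of -40.0 kcal/mol for the reaction energy in electronic energy between the separate, relaxed molecules of the two sides at ωB97M-V/def2-TZVP//B3LYP-D3(BJ)/def2-SVP in the gas phase was 0.4 kcal/mol too low, which counts as a hit.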